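`CC1=C([C@@H:8](C)[C:7](=O)[N:3]2[CH2:1][CH2:5][CH:9]([N:4]3CCCCC3)[CH2:2][CH2:6]2)c2cc(F)ccc2/C1=C\c1ccc([S@@+](C)[O-])cc1`

A pair of piperidine rings and an indene core make up this molecule. The benzene ring of the indene carries fluorine, and the core also holds a benzylidene arm ending in a methyl sulfoxide on another benzene ring. A branched carbon, C8, hangs off the indene, and its carbonyl carbon C7 joins the inner piperidine through the amide nitrogen N3. That ring holds the outer piperidine through N4 at C9, across the ring from N3.

`CC1=C([C@@H:8](C)[C:7](=O)[N:3]2[CH2:1][CH2:5][CH:9]([N:4]3CCCCC3)[CH2:2][CH2:6]2)c2cc(F)ccc2/C1=C\c1ccc([S@@+](C)[O-])cc1`

The moving part is the inner piperidine, traced along C1-C5-C9-C2-C6-N3. The step is a piperidine ring passing out of its chair. In the chair, N4 on C9 is equatorial. The source of both energies and geometries is the neural network potential OrbMol v2. The two minima are a chair and a boat-like form.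

The forecaster began at the amide nitrogen N3, reasoning that its lone pair, shared with the carbonyl at C7, kept it nearly planar and took some torsional strain out of that part of the ring. The way out of the chair was therefore judged a little cheaper than in a plain carbocycle. The ring carbons flanking N3 still felt pressure from the amide plane, from the carbonyl oxygen on the one side and from C8 on the other, and the forecaster thought twisting would ease this only slightly. The outer piperidine was pictured staying pseudo-equatorial in a twist form, adding a small gauche penalty while its nitrogen lone pair rotated away from the worst contacts. The indene and sulfoxide portion lay far from C9 and was treated as a spectator, with perhaps a little dispersion contact if the ring folded toward the aromatic system. The forecaster settled on a half-chair-like barrier and a twist-boat minimum, with the amide relief and the substituent penalty roughly cancelling.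

Counting starts at the starting form, with gas-phase electronic energy. The calculation gives a barrier of 13.7 kcal/mol. A single starting conformer stands behind the barrier. The guess for the barrier, 10.0 kcal/mol, came out 3.7 kcal/mol too low. Counted from the start, the final form is 9.7 kcal/mol higher. On the end minus the start the forecaster offered 5.0 kcal/mol, which is 4.7 kcal/mol too low. The profile also carries 4.0 kcal/mol for the reverse step. The potential aims to copy ωB97M-V/def2-TZVPD. Now for the geometry along the path: the ring's puckering amplitude is 0.56 Å in the chair, 0.59 Å at the transition state and 0.74 Å in the boat-like form. In the chair the sum of the three bond angles at N3 is about 360°, at the transition state 360°, in the boat-like form about 360°. The tilt about C7-N3, counted from flat, is about 5° at the saddle point. The other chair lies beyond this step and was not computed.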